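Let us read this case together, and you start with the drawings alone. One partner is `CC#[N+][O-]`, with labels `C[C:8]#[N+:9][O-:4]`. C8 carries a methyl group and is triply bonded to N9, which bears the formal positive charge. O4 sits at the end of this chain of three atoms and bears the formal negative charge. The other partner is `C=C(CC)C(=O)OC`, with labels `CC[C:3](C(=O)OC)=[CH2:2]`. What sits on its double bond? C3 carries an ethyl group and a methyl ester group, while C2 is a plain methylene end with nothing but hydrogens.

Now look at the product, `CC[C@@:3]1(C(=O)OC)[C:8](C)=[N:9][O:4][CH2:2]1`. It holds a ring of five atoms: C3, C8, N9, O4 and C2. Two bonds form: C8-C3 is a new bond, and O4-C2 is a new bond. The others adjust as drawn. C8-N9 drops to a double bond, and C3-C2 drops to a single bond. C3 ends up with four carbon neighbours, so it becomes a stereocentre in the ring.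

That leaves you with things which the drawings do not tell. Where along the path does the transition state lie? How high is it? And do the two new bonds change side by side, or one after the other?

To follow the path you need two conventions. For the bonds, bond orders are Wiberg bond orders in the IAO basis and charges are IAO charges. For the energies, energies are given in electronic energy at B3LYP-D3(BJ)/def2-SVP in the gas phase, unless something else is named, and a barrier is counted from the complex of the two partners.

Begin at the reactant end and look at the two gaps that have to close, the carbon-carbon one and the oxygen-carbon one. According to the calculation, at 1% of the stretch of the path in which the bonds change the electronic energy at B3LYP-D3(BJ)/def2-SVP in the gas phase is 6.6 kcal/mol above the complex of the two partners, with C8-C3 at 2.68 Å (bond order 0.03), O4-C2 at 2.50 Å (0.07).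

Where is the top? On this path the transition state comes at 41% of the stretch of the path in which the bonds change. The five reacting atoms make up a ring of five atoms there, with the ester carbonyl group s-trans to the reacting C3-C2 double bond. And how high is it? The saddle point stands for a 15.1 kcal/mol barrier in electronic energy above the complex of the two partners at B3LYP-D3(BJ)/def2-SVP in the gas phase. A second level of theory on the same geometry yields a 17.6 kcal/mol barrier in electronic energy above the complex of the two partners at ωB97M-V/def2-TZVP//B3LYP-D3(BJ)/def2-SVP in the gas phase.

How does that place compare with what the bonds have done by then? Here judged by how far the bond changes have come, the transition state is early. Which of the two new bonds has come further at that point? The computed bond orders say that O4-C2 and C8-C3 are about equally far along at the transition state.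

Next, move on beyond the top and look once again at the same two contacts, at their lengths, at their bond orders, and at the energy that belongs to them. On the product side, at 75% of the stretch of the path in which the bonds change the electronic energy at B3LYP-D3(BJ)/def2-SVP in the gas phase is 0.9 kcal/mol below the complex of the two partners, with C8-C3 at 1.86 Å (bond order 0.71), O4-C2 at 1.81 Å (0.70).

One question is still open, the one about the order of the two ring-closing bonds over the whole path. The analysis of the path finds that along the path O4-C2 and C8-C3 change together.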